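Notes to self on the ylide-to-cyclopropane step, `C[C-:1](C[CH3:3])/[NH+:7]=[CH:6]\N>>C[C:1]1([NH:7][CH2:6]N)C[CH2:3]1`.

On seeing the structures, the forecaster thought of a charge-separated species that quenches its charges in a single move. As drawn, the reactant `[CH3:3]C[C-:1](C)/[NH+:7]=[CH:6]\N` has a formal negative charge on C1 and a formal positive charge on N7. N7 is double-bonded to C6, and C6 also carries an amino group. C3 is the terminal carbon of the ethyl chain on C1, and H3 is one of its hydrogens. The product `C[C:1]1([NH:7][CH2:6]N)C[CH2:3]1` is neutral as drawn, with a three-membered ring that contains C1 and C3.

The bookkeeping of the step: C3-H3 breaks, C6-H3 forms, and C1-C3 forms, which gives the ring.

Now the forecaster's reasoning, kept short. The forecaster pictured H3 leaving C3 as a hydride toward C6, and it reasoned that C1 would then capture C3. The forecaster argued that a bent hydrogen trajectory combined with ring closure should be costly. It thought that the amino group on C6 should make C6 a weaker acceptor for H3. Against that, the forecaster judged C1 to be a strong nucleophile, so it expected a barrier that is high without being extreme. The forecaster reasoned that the loss of charge separation should make the step release energy. From that it inferred that the hydrogen transfer should be under the midpoint at the saddle point, with C3-H3 only somewhat stretched and C6-H3 still long. The forecaster assumed that much geometric reorganisation would already be needed by then, so it guessed a central transition state overall.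

On to the computed saddle point, geometry before energies. For the hydrogen's new partner, the optimised structure has a C6-H3 distance of 1.26 Å at the transition state, against a C6-H3 distance of 1.11 Å at the product end of the path. The blind forecast of 1.42 Å for C6-H3 at the transition state was 0.16 Å too long. The bond that H3 leaves starts from a C3-H3 distance of 1.10 Å at the reactant end of the path, and the saddle point shows a C3-H3 distance of 1.65 Å at the transition state. For that bond, the forecast of 1.32 Å for C3-H3 was 0.33 Å too short. The ring-closing contact is worth writing down too: the calculation finds a C1-C3 distance of 2.35 Å, and the finished ring has a C1-C3 distance of 1.52 Å at the product end of the path.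

How far has each bond come in terms of bond order? A convention for these notes: charges are IAO charges and bond orders are Wiberg bond orders in the IAO basis, at B3LYP-D3(BJ)/def2-SVP. For the hydrogen pair, C6-H3 stands at 66% of its change in bond order at the transition state, and C3-H3 stands at 65% of its change in bond order. That puts the hydrogen transfer past the midpoint, not under it as the forecaster had guessed. For the ring bond, C1-C3 stands at 32% of its change in bond order. As for the sequence, along the path C6-H3 and C3-H3 change together, and along the path C1-C3 lags behind C3-H3. Also to keep: the path runs in one stage, and the saddle point comes with a synchronicity of 0.79 at the transition state. Averaged, the three forming and breaking bonds have made 54% of their change in bond order on average at the transition state. Where the saddle point sits: the blind forecast that the transition state would be central holds: this is a central transition state.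

Charges, each next to its reactant value. C3 goes from -0.37 e on C3 at the reactant end of the path to -0.51 e on C3 at the transition state. H3 carries 0.13 e on H3 at the reactant end of the path and 0.13 e on H3 at the transition state. These charges do not bear out the forecaster's picture of H3 leaving as a hydride: C3 grows more negative, and H3 does not. C1 has -0.03 e on C1 at the reactant end of the path and 0.13 e on C1 at the transition state.

Finally the energies. The convention, stated one time: barriers are counted from the minimum at the reactant end of the path; unless something else is named they are given in electronic energy, in the gas phase, at ωB97M-V/def2-TZVP//B3LYP-D3(BJ)/def2-SVP. The whole step comes out with a reaction energy of -24.5 kcal/mol in electronic energy between the minima at the two ends of the path at ωB97M-V/def2-TZVP//B3LYP-D3(BJ)/def2-SVP in the gas phase. Two other functionals on the same geometries, for my own reference. One gives a barrier in electronic energy above the minimum at the reactant end of the path at B3LYP-D3(BJ)/def2-SVP in the gas phase that comes to 35.3 kcal/mol. The other gives a barrier in electronic energy above the minimum at the reactant end of the path at M06-2X/def2-TZVP//B3LYP-D3(BJ)/def2-SVP in the gas phase that comes to 35.2 kcal/mol. The number I will quote is a barrier in electronic energy above the minimum at the reactant end of the path at ωB97M-V/def2-TZVP//B3LYP-D3(BJ)/def2-SVP in the gas phase that comes to 32.8 kcal/mol. The blind forecast of 32.0 kcal/mol for the barrier in electronic energy above the minimum at the reactant end of the path at ωB97M-V/def2-TZVP//B3LYP-D3(BJ)/def2-SVP in the gas phase was 0.8 kcal/mol too low, which counts as a hit.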